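This case is a small one, and the drawing alone fixes most of what has to be discussed. The reaction as drawn is `COC(=O)C[C:8]#[N+:2][S-:1].CS[CH:7]=[CH2:6]>>COC(=O)C[C:8]1=[N:2][S:1][CH2:6][C@@H:7]1SC`. On the left, C8, N2 and S1 form a chain, with a triple bond between C8 and N2, a formal positive charge on N2 and a formal negative charge on S1. S1 and N2 carry no further group. C8 carries one substituent, a methylene group, and that methylene group bears the methyl ester, so the ester sits one carbon away from the reacting atom. In the partner, a double bond joins C7 and C6. C7 carries a hydrogen and the methylthio group, while C6 is a bare methylene end.

The step drawn here, read from left to right, is a 1,3-dipolar cycloaddition of a nitrile sulfide to an alkene.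

Two bonds form in the step, C8-C7 and S1-C6. The drawing thus joins C8 to the carbon with the methylthio group, and S1 to the methylene end. C7-C6 drops to a single bond. C8-N2 is drawn triple on the left and double on the right, and the formal charges are gone on the right. The product, `COC(=O)C[C:8]1=[N:2][S:1][CH2:6][C@@H:7]1SC`, holds a five-membered ring of one sulfur, one nitrogen and three carbons. The ester side chain stands on C8, the methylthio group on the neighbouring ring atom C7, and C7 is drawn with a defined configuration.

Energies are given in electronic energy at B3LYP-D3(BJ)/def2-SVP in the gas phase, unless something else is named, and a barrier is counted from the complex of the two partners, and the bond orders are of Wiberg's kind, in the IAO basis.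

The atoms to watch are C8 and C7, and S1 and C6. In the calculation, 1% into the stretch of the path in which the bonds change, the electronic energy at B3LYP-D3(BJ)/def2-SVP in the gas phase stands at 9.1 kcal/mol above the complex of the two partners; C8-C7 is 2.74 Å long (bond order 0.04), S1-C6 is 3.00 Å long (0.07).

Where on this path does the transition state lie? The transition state comes at 38% of the stretch of the path in which the bonds change. Judged by how far the bond changes have come, the transition state is early.

How high is that saddle point between the two partners? The two computed values are a 15.1 kcal/mol barrier in electronic energy above the complex of the two partners at B3LYP-D3(BJ)/def2-SVP in the gas phase and an 18.1 kcal/mol barrier in electronic energy above the complex of the two partners at ωB97M-V/def2-TZVP//B3LYP-D3(BJ)/def2-SVP in the gas phase.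

The path runs in one stage.

Then back to C8 and C7, and to S1 and C6. On the computed path, 77% into the stretch of the path in which the bonds change, the electronic energy at B3LYP-D3(BJ)/def2-SVP in the gas phase stands at 6.7 kcal/mol below the complex of the two partners; C8-C7 is 1.72 Å long (bond order 0.85), S1-C6 is 2.38 Å long (0.77). At 77% of that stretch the path is not yet at its end: the energy there lies 28.9 kcal/mol above the minimum at the product end of the path. For the step, the calculation gives a -35.6 kcal/mol reaction energy in electronic energy between the minima at the two ends of the path at B3LYP-D3(BJ)/def2-SVP in the gas phase. With the geometries unchanged, a better level, ωB97M-V/def2-TZVP, gives this step a reaction energy of -44.0 kcal/mol.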